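Start with the bonds in `CC(C)(C)[C:4]([C+](F)[CH:8]=[CH2:7])=[CH2:9]>>CC(C)(C)[C:4]1=C(F)[CH+:8][CH2:7][CH2:9]1`: C7-C9 is the one new bond, and the drawing shows no bond that breaks. C7-C8 drops to a single bond. C4-C9 drops to a single bond, and the bond between C4 and the carbon bearing fluorine rises to a double bond. Where does the positive charge stand? As drawn, it stands on the carbon bearing fluorine at the left and on C8 at the right. The tert-butyl group stays on C4, and the product holds a five-membered ring. As drawn, from left to right, this step is a 4 pi electrocyclic ring closure of a pentadienyl cation.

So how high is the pass between these two structures? And when somebody quotes you "the barrier", which number is that? Which kind of energy, which level, which medium?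

Before any number, you need the convention: what follows is electronic energy at ωB97M-V/def2-TZVP on geometries from B3LYP-D3(BJ)/def2-SVP in the gas phase wherever nothing else is named, with each barrier counted from the reactant at its lowest located minimum. On that footing the step has a barrier of 8.8 kcal/mol in electronic energy above the reactant at its lowest located minimum at ωB97M-V/def2-TZVP//B3LYP-D3(BJ)/def2-SVP in the gas phase.

Now walk through the kinds of energy. Take the zero-point vibrations next, and you have a barrier of 8.2 kcal/mol in electronic energy with zero-point energy above the reactant at its lowest located minimum at ωB97M-V/def2-TZVP//B3LYP-D3(BJ)/def2-SVP in the gas phase. Enthalpy is the next kind, and there the saddle point stands at a barrier of 7.5 kcal/mol in enthalpy above the reactant at its lowest located minimum at ωB97M-V/def2-TZVP//B3LYP-D3(BJ)/def2-SVP in the gas phase.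

And free energy? The free energy of activation is the difference in Gibbs energy between the saddle point and the reactant, and it is the quantity that enters a rate expression. For this step the calculation finds a barrier of 9.5 kcal/mol in free energy (harmonic, 1 atm) above the reactant at its lowest located minimum at ωB97M-V/def2-TZVP//B3LYP-D3(BJ)/def2-SVP in the gas phase. Change the treatment of the low modes and you read a barrier of 9.0 kcal/mol in free energy (low modes after Grimme, 1 atm) above the reactant at its lowest located minimum at ωB97M-V/def2-TZVP//B3LYP-D3(BJ)/def2-SVP in the gas phase.

What about the standard state? The harmonic treatment now gives a barrier of 9.5 kcal/mol in free energy (harmonic, 1 M) above the reactant at its lowest located minimum at ωB97M-V/def2-TZVP//B3LYP-D3(BJ)/def2-SVP in the gas phase. The other treatment of the low modes gives a barrier of 9.0 kcal/mol in free energy (low modes after Grimme, 1 M) above the reactant at its lowest located minimum at ωB97M-V/def2-TZVP//B3LYP-D3(BJ)/def2-SVP in the gas phase.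

Now keep the geometries and change the method, and the barrier in electronic energy above the reactant at its lowest located minimum in the gas phase, always with the saddle point and the minima on both sides as optimised at B3LYP-D3(BJ)/def2-SVP, comes to 10.0 kcal/mol at B3LYP-D3(BJ)/def2-SVP, 9.7 kcal/mol at M06-2X/6-311+G(d,p), 10.4 kcal/mol at M06-2X/6-31G(d) and 8.8 kcal/mol at ωB97M-V/def2-TZVP. What are the shifts against the level of the geometries? For the first of the two remaining levels, going from B3LYP-D3(BJ)/def2-SVP to M06-2X/6-311+G(d,p)//B3LYP-D3(BJ)/def2-SVP, in electronic energy in the gas phase, moves the barrier, counted from the reactant at its lowest located minimum, by 0.3 kcal/mol, which counts as about the same. Likewise, going from B3LYP-D3(BJ)/def2-SVP to M06-2X/6-31G(d)//B3LYP-D3(BJ)/def2-SVP, in electronic energy in the gas phase, moves the barrier, counted from the reactant at its lowest located minimum, by 0.4 kcal/mol, which counts as about the same.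

Last comes the medium, with two continuum models for each of two solvents. Going from the gas phase to a conductor-like polarizable continuum model of acetonitrile at B3LYP-D3(BJ)/def2-SVP, in electronic energy, lowers the barrier, counted from the reactant at its lowest located minimum, by 1.7 kcal/mol. In the same way, going from the gas phase to the SMD (solvation model based on density) continuum model of acetonitrile at B3LYP-D3(BJ)/def2-SVP, in electronic energy, lowers the barrier, counted from the reactant at its lowest located minimum, by 2.4 kcal/mol. Turn to the second solvent, and going from the gas phase to a conductor-like polarizable continuum model of toluene at B3LYP-D3(BJ)/def2-SVP, in electronic energy, moves the barrier, counted from the reactant at its lowest located minimum, by 0.9 kcal/mol, which counts as about the same. Beside it, going from the gas phase to the SMD (solvation model based on density) continuum model of toluene at B3LYP-D3(BJ)/def2-SVP, in electronic energy, lowers the barrier, counted from the reactant at its lowest located minimum, by 1.4 kcal/mol.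

Where does the step lead? The step shows a reaction energy of -24.6 kcal/mol in electronic energy between the minima at the two ends of the path at B3LYP-D3(BJ)/def2-SVP in the gas phase. It has a reaction energy of -26.0 kcal/mol in electronic energy between the minima at the two ends of the path at ωB97M-V/def2-TZVP//B3LYP-D3(BJ)/def2-SVP in the gas phase.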